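Begin at the reactant end of the path, where every bond stands as drawn on the left of this arrow: `C[C:5]#[N+:8][CH2-:9].COc1cccc([C:4]#[C:1]C)c1>>COc1cccc([C:4]2=[C:1](C)[C:5](C)=[N:8][CH2:9]2)c1`. You have two partners there. In `C[C:5]#[N+:8][CH2-:9]`, C5 carries a methyl group and is triple-bonded to N8, N8 bears the formal positive charge and is joined to C9, and C9 is a methylene end with the formal negative charge. In `COc1cccc([C:4]#[C:1]C)c1`, you see the triple bond C1-C4, with a methyl group on C1 and, on C4, a benzene ring that bears a methoxy group. The step drawn here, read from left to right, is a 1,3-dipolar cycloaddition of a nitrile ylide to an alkyne.

Now read the labels across the arrow. Two bonds form, C5-C1 and C9-C4. C1-C4 and C5-N8 are each drawn triple on the left and double on the right. On the right, the product as drawn holds a five-membered ring with one nitrogen in it. Two things are open for you now: where the transition state lies, and whether the two new bonds change together or one after the other.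

To follow the path you need two conventions. What follows is electronic energy at B3LYP-D3(BJ)/def2-SVP in the gas phase wherever nothing else is named, with each barrier counted from the complex of the two partners. Also, by bond order is meant the Wiberg bond order in the IAO basis.

Now put your eye on C5-C1 and C9-C4: 25% into the stretch of the path in which the bonds change, the electronic energy at B3LYP-D3(BJ)/def2-SVP in the gas phase stands at 12.7 kcal/mol above the complex of the two partners; C5-C1 is 2.39 Å long (bond order 0.20), C9-C4 is 2.62 Å long (0.14). Where does the transition state lie? The transition state lies at 29% of the stretch of the path in which the bonds change. And how far have the bond changes come there? Judged by how far the bond changes have come at the transition state, 19% on average (under 40% early, over 60% late), the transition state is early; the per cent of the stretch says where it lies on the way, which is another measure. How high is the barrier at that point? The calculation finds a barrier in electronic energy above the complex of the two partners at B3LYP-D3(BJ)/def2-SVP in the gas phase that comes to 12.8 kcal/mol. Right beside it stands a barrier in electronic energy above the complex of the two partners at ωB97M-V/def2-TZVP//B3LYP-D3(BJ)/def2-SVP in the gas phase that comes to 14.4 kcal/mol.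

What about the two new bonds, do they change together or one after the other? Along the path C5-C1 and C9-C4 change together. The path runs in one stage. How far along is each of them at the transition state? C5-C1 and C9-C4 are about equally far along at the transition state. Where on the stretch does each one reach the middle of its change? C5-C1 reaches half of its change at 52% of the stretch of the path in which the bonds change, and C9-C4 reaches half of its change at 55% of that stretch.

Stay with C5-C1 and C9-C4 and go on along the stretch: 98% into the stretch of the path in which the bonds change, the electronic energy at B3LYP-D3(BJ)/def2-SVP in the gas phase stands at 61.4 kcal/mol below the complex of the two partners; C5-C1 is 1.60 Å long (bond order 1.01), C9-C4 is 1.60 Å long (0.96). Mind that the point at 98% of that stretch is not the path's end: its energy stands 23.5 kcal/mol above the minimum at the product end of the path. The step as a whole comes with a -84.9 kcal/mol reaction energy in electronic energy between the minima at the two ends of the path at B3LYP-D3(BJ)/def2-SVP in the gas phase.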